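In `C/[C:3](N)=[NH+:2]\[C-:7](C)N.[CH4:5]>>C[C:3](N)([NH:2][CH:7](C)N)[CH3:5]`, the bonds to be made are C7-H5 and C3-C5, and the bond to be broken is C5-H5. The steps of one class all share one pattern of changing bonds between the same elements; in this step a carbon-carbon bond forms, a carbon-hydrogen bond forms, a carbon-hydrogen bond breaks and a carbon-nitrogen double bond becomes a single bond; the members are steps that start from two molecules, taken from a public data set and computed anew. In the steps of one class the same bonds change and the same ones share an atom; the members have at most 9 non-hydrogen atoms. One partner, `C/[C:3](N)=[NH+:2]\[C-:7](C)N`, is an open chain with the sequence C3, N2, C7 at its core. C3 carries a methyl group and an amino group and is joined to N2 by a double bond. N2 bears one hydrogen and the formal positive charge, and a single bond joins it to C7. C7 bears the formal negative charge, a methyl group and an amino group, and it has no hydrogen. The two formal charges stand on neighbouring atoms, and the molecule is neutral overall. The other partner, `[CH4:5]`, is methane, with C5 as its carbon and H5 as the one of its four hydrogens that reacts. Methane is split across the ends of the chain: H5 ends on C7, and the methyl group of C5 ends on C3. C3-N2 drops to a single bond. In the product, `C[CH:7](N)[NH:2][C:3](C)([CH3:5])N`, C3 bears the new methyl group as its fourth substituent, C7 bears the former H5, and neither N2 nor C7 carries a formal charge. The two barriers told here count from the separated molecules; in this class two molecules meet at the saddle point; all at B3LYP-D3(BJ)/def2-SVP, geometries and harmonic frequencies too, as ideal gases at 298.15 K and 1 atm each. A free energy of activation holds more than the electronic barrier: the changes in zero-point energy and thermal enthalpy, and the entropy change times minus the temperature. In electronic energy the barrier is 28.3 kcal/mol, in free energy 35.9 kcal/mol: this step's correction comes to +7.6 kcal/mol. At the saddle point the two partners travel and tumble as one body; the free motion that is lost shows in the entropy term, +9.6 kcal/mol by itself. In the 47 steps counted for this class the median correction is +9.7 kcal/mol, four in five from +8.0 kcal/mol to +11.7 kcal/mol; this step's correction lies under that range. With 9.7 kcal/mol added, the electronic barrier met the barrier in free energy within 2.0 kcal/mol in at least four of five counted steps; the same serves for a further step of the class. Tried on this step: 28.3 kcal/mol and 9.7 kcal/mol add up to 38.0 kcal/mol; the calculation gives 35.9 kcal/mol: 2.1 kcal/mol off, outside the margin.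

How often such an estimate holds was counted on some computed cases of the class; for further cases it may hold less often.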